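Notes to self on the hydrogen shift in the benzyl-substituted cyclopentadiene. What the forecaster could see: the two drawn structures, the list of bonds that change, and the level and medium that were asked about. What it could not see: any energy, any length, any bond order from the calculation.

The structures, to have them at hand. The reactant is `c1ccc(C[C@@H:7]2[CH:6]=[CH:2][CH:5]=[CH:3]2)cc1` and the product is `c1ccc(C[C:7]2=[CH:6][CH:2]=[CH:5][CH2:3]2)cc1`. In the reactant C7 is the saturated carbon of a five-membered ring. It carries H7 and the benzyl group, and its ring neighbours are C6 and C3. The hydrogen goes over to the neighbour: H7-C7 breaks, and H7-C3 forms. The double bonds move along with it. C7-C6 rises to a double bond, and C6-C2 drops to a single bond. C2-C5 rises to a double bond, and C5-C3 drops to a single bond. After the step C7 is part of a double bond and still bears the benzyl group, while C3 is the saturated ring carbon.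

Now the forecast, retold briefly. The forecaster pictured a suprafacial hydrogen shift within the ring. It reasoned that the ring keeps the two carbons close, so that the hydrogen would only have to swing across between neighbours. The forecaster thought that the product should be a marginally more stable diene, since the carbon with the benzyl group ends up in a double bond. It reasoned that reactant and product are nearly equal in energy as isomers of one ring, so that the transition state should be central. The hydrogen was expected to sit about midway, with both partial bonds stretched, and the forming bond was guessed to be slightly longer than the breaking one. For the barrier, the forecaster argued that an alkyl group on the carbon giving up the hydrogen would weaken the breaking bond. It expected a barrier somewhat below that of the unsubstituted ring.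

On to the calculation, geometry first. At the start, the optimised structure has an H7-C7 distance of 1.11 Å at the reactant end of the path. At the saddle point this bond is stretched, with an H7-C7 distance of 1.31 Å at the transition state. On that bond, the forecast of 1.42 Å for H7-C7 was 0.11 Å too long, which counts as a hit. The other partial bond shows an H7-C3 distance of 1.32 Å. The forecast of 1.45 Å for H7-C3 was 0.13 Å too long, which counts as a hit.

Next question: how far have the two bonds come at the saddle point? A convention to note: charges are IAO charges and bond orders are Wiberg bond orders in the IAO basis, at B3LYP-D3(BJ)/def2-SVP. Computed values are H7-C7 with a bond order of 0.44 at the transition state and H7-C3 with a bond order of 0.43. In terms of progress, H7-C7 stands at 52% of its change in bond order, and H7-C3 stands at 47% of its change in bond order. Where the saddle point lies on the path: the blind forecast that the transition state would be central holds: the transition state is central.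

Finally, how high is the climb? Convention for the energies: what follows is electronic energy at ωB97X-D/def2-TZVP on geometries from B3LYP-D3(BJ)/def2-SVP in the gas phase wherever nothing else is named, with each barrier counted from the minimum at the reactant end of the path. The product side comes with a reaction energy in electronic energy between the minima at the two ends of the path at ωB97X-D/def2-TZVP//B3LYP-D3(BJ)/def2-SVP in the gas phase that comes to -3.0 kcal/mol. The saddle point stands for a 25.0 kcal/mol barrier in electronic energy above the minimum at the reactant end of the path at ωB97X-D/def2-TZVP//B3LYP-D3(BJ)/def2-SVP in the gas phase. As for the height, the blind forecast of 26.0 kcal/mol for the barrier in electronic energy above the minimum at the reactant end of the path at ωB97X-D/def2-TZVP//B3LYP-D3(BJ)/def2-SVP in the gas phase was 1.0 kcal/mol too high, which counts as a hit.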